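`C[C:7]#[N+:2][O-:1].C1CC[C:3](=[S:8])C1`

I start with what stays the same. Both reactions use the same ring partner, `[S:8]=[C:3]1CCCC1`. It is a ring of five carbons, and one of them, C3, carries S8 by a double bond. Both also use the same three-atom chain on the other partner: C7 triple-bonded to N2, and N2 bonded to O1, with a plus charge on N2 and a minus charge on O1. Here is the methyl reaction with its labels: `C[C:7]#[N+:2][O-:1].C1CC[C:3](=[S:8])C1>>C[C:7]1=[N:2][O:1][C:3]2(CCCC2)[S:8]1`.

I read the bonds off this drawing. Two bonds form, C7-S8 and O1-C3. S8-C3 drops to a single bond. C7-N2 is drawn triple on the left and double on the right. The new ring holds C7, N2, O1, C3 and S8. C3 then belongs to two rings.

Now the one change. The methyl member starts from `C[C:7]#[N+:2][O-:1]`. The chloro member starts from `[O-:1][N+:2]#[C:7]Cl`. The group on C7 is the sole difference. C7 is a reacting atom, and it gains a bond to S8. The change therefore sits directly on an atom that gains a bond. O1 stands at the other end of the chain.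

I have four questions. What does the swap do to the barrier? What happens to C7-S8, the bond at the changed atom? What happens to O1-C3? Where does each step end? I take them in turn.

I need a convention for the energies. Unless something else is named, barriers are counted from the separated molecules and given in electronic energy, in the gas phase, at ωB97M-V/def2-TZVP//B3LYP-D3(BJ)/def2-SVP. The barrier comes straight away. In the calculation, going from the methyl member to the chloro member lowers the barrier in electronic energy above the separated molecules at ωB97M-V/def2-TZVP//B3LYP-D3(BJ)/def2-SVP in the gas phase by 1.9 kcal/mol, from 4.0 kcal/mol to 2.1 kcal/mol.

I go to the transition states now. The group stands on C7. The next bond to ask about is C7-S8. In the optimised structures, C7-S8 at the transition state of the methyl member, 2.42 Å, is shorter than that bond at the transition state of the chloro member, 2.49 Å. Then O1-C3, at the other end of the chain. I set the two structures side by side again, and O1-C3 at the transition state of the methyl member, 2.34 Å, is shorter than that bond at the transition state of the chloro member, 2.52 Å.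

Lengths are one measure. Bond orders are another. By bond order is meant the Wiberg bond order in the IAO basis, at B3LYP-D3(BJ)/def2-SVP. How far have the two forming bonds come? By the calculation, the mean share of their change in bond order that the two forming bonds have made at the transition state of the methyl member, 26%, is larger than that at the transition state of the chloro member, 19%. Where do these points stand on the path? Here the transition state is early in both members. How evenly do the two bonds change? I look at the synchronicity, and the synchronicity at the transition state of the methyl member, 0.93, is larger than that at the transition state of the chloro member, 0.83.

Now the end of each step. The methyl member ends at `CC1=NOC2(CCCC2)S1`. The chloro member ends at `ClC1=NOC2(CCCC2)S1`. I compare the two ends, and the reaction energy in electronic energy between the separate, relaxed molecules of the two sides at ωB97M-V/def2-TZVP//B3LYP-D3(BJ)/def2-SVP in the gas phase for the chloro member, -55.6 kcal/mol, is lower than that for the methyl member, -46.1 kcal/mol.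

There is a second pair of barrier numbers to look at. In that pair, the barrier in electronic energy above the separated molecules at B3LYP-D3(BJ)/def2-SVP in the gas phase for the chloro member, -2.6 kcal/mol, is lower than that for the methyl member, 0.1 kcal/mol.

I return to the bond at the changed atom. Does the C7-S8 distance at the transition state go along with the barrier in this pair?

In this pair the lower barrier in electronic energy above the separated molecules at ωB97M-V/def2-TZVP//B3LYP-D3(BJ)/def2-SVP in the gas phase goes with the longer C7-S8 distance at the transition state.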